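Let us put the two reactants side by side on the board. The amino member is `NC(=O)[C:2]1(N)[O:5][O:8]1` and the hydrogen member is `NC(=O)[CH:2]1[O:5][O:8]1`. In each we see a three-membered ring made of C2, O5 and O8, and C2 also carries an amide carbon outside the ring. The one position left on C2 holds an amino group in one member and a hydrogen in the other. The varied group sits directly on an atom that takes part in the reaction. As drawn, C2-O8 breaks and the ring opens, giving `N/C([O-])=[C:2](/N)[O+:5]=[O:8]` and `N/C([O-])=[CH:2]\[O+:5]=[O:8]`, each with a formal positive charge on O5 and a formal negative charge on the former amide oxygen.

What would one say from the drawings alone? The forecaster reasoned that C2 would flatten and take on partial positive character as its bond to O8 stretches. It reasoned that the lone pair of the amino nitrogen would feed into the emptying orbital on C2, and that hydrogen would offer nothing of this kind. The forecaster thought that the lone pair would do nothing special for the closed ring, which is probably mistaken, as the lone pair can donate into the ring's C-O antibonding orbitals (an anomeric effect). The forecaster expected the amino member to open with the lower barrier, by a definite margin.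

Before we write any energies, a word on conventions: what follows is electronic energy at ωB97M-V/def2-TZVP on geometries from B3LYP-D3(BJ)/def2-SVP in the gas phase wherever nothing else is named, with each barrier counted from the minimum at the reactant end of the path. On which of the two barriers lies below the other, the blind forecast that the amino member would have the lower barrier holds: the barrier in electronic energy above the minimum at the reactant end of the path at ωB97M-V/def2-TZVP//B3LYP-D3(BJ)/def2-SVP in the gas phase for the hydrogen member, 46.5 kcal/mol, is higher than that for the amino member, 21.7 kcal/mol. From one member to the other, the barrier in electronic energy above the minimum at the reactant end of the path at ωB97M-V/def2-TZVP//B3LYP-D3(BJ)/def2-SVP in the gas phase of the amino member lies 24.8 kcal/mol below that of the hydrogen member. The blind forecast of 9.0 kcal/mol for the gap by which the amino member would lie below the other, both barriers taken in electronic energy above the minimum at the reactant end of the path at ωB97M-V/def2-TZVP//B3LYP-D3(BJ)/def2-SVP in the gas phase, came out 15.8 kcal/mol too small.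

Now we look at each saddle point, starting with the bond at the substituted carbon. For what comes next, the bond orders are of Wiberg's kind, in the IAO basis, at B3LYP-D3(BJ)/def2-SVP. On how far the bond has come, the share of its change in bond order that C2-O8 has made at the transition state of the hydrogen member, 88%, and that at the transition state of the amino member, 90%, are about the same. As for the position along the path, the transition state is late in both members. In the optimised structures, C2-O8 at the transition state of the amino member, 2.06 Å, is longer than that bond at the transition state of the hydrogen member, 1.99 Å. We also ask where the step ends, and there the reaction energy in electronic energy between the minima at the two ends of the path at ωB97M-V/def2-TZVP//B3LYP-D3(BJ)/def2-SVP in the gas phase for the hydrogen member, 24.6 kcal/mol, is higher than that for the amino member, 13.0 kcal/mol.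

How does the C2-O8 distance at the transition state go with the barrier in this pair? In this pair the lower barrier in electronic energy above the minimum at the reactant end of the path at ωB97M-V/def2-TZVP//B3LYP-D3(BJ)/def2-SVP in the gas phase goes with the longer C2-O8 distance at the transition state.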